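How close must the two reacting carbons come before the ring is made, and what does that cost?

The step as drawn: `c1(O)cc(C(O)=O)[c:8]c(OC[CH:7]=[CH2:6])c1O[C@@H]1O[C@@H]([C@H]([C@@H]([C@H]1O)O)O)COC(C1=CC[C@@H](CC1)C(C)(C)O)=O>>[C@H]1(O)[C@H](O)[C@@H](COC(=O)C2=CC[C@H](C(C)(O)C)CC2)O[C@H]([C@@H]1O)Oc1c2OC[CH:7][CH2:6][c:8]2c(C(=O)O)cc1O`

As drawn, the step is a six-membered ring closure by an aryl radical onto an allyl group.

Which bonds change? In the reactant C8 bears the radical, and C6 is the terminal methylene carbon of the allyl group. C6-C8 forms as the new bond. C6-C7 drops to a single bond, and the product carries its radical on C7. The drawing shows no bond breaking.

What stands around the reacting atoms? C8 lies between two ring carbons: one bears the carboxylic acid group, the other the ether oxygen of the allyl group. That oxygen is tied through a methylene group to C7. In the product the new ring holds six atoms, one of them this ether oxygen.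

What does the double bond look like before the closure? The allyl group has C6-C7 measuring 1.32 Å at the reactant end of the path.

How far apart are the two carbons at the saddle point, and what has become of the double bond there? The computation yields C6-C8 of length 2.35 Å at the transition state, with C6-C7 measuring 1.34 Å in the transition state beside it.

And the finished ring? Its two bonds in question appear as C6-C8 at 1.51 Å at the product end and C6-C7 at 1.48 Å at the path's end.

What does the closure cost? For the energies, barriers start from the reactant-side minimum, as gas-phase free energy (low modes after Grimme, 298 K, 1 atm). The source of the structures and energies is OrbMol v2, which is a neural network potential. The calculation puts the closure at a barrier of 4.5 kcal/mol. The barrier is that of one starting conformer.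

Where does the step finish? The calculation assigns it a -39.5 kcal/mol reaction energy between the two end minima. The potential aims to copy ωB97M-V/def2-TZVPD.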